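The groups on and next to the reacting atoms can be read off the reaction as drawn: `[CH:7]#[N+:6][S-:2].c1coc([C:5]2=[CH:4]CCC2)n1>>c1coc([C@:5]23CCC[C@H:4]2[CH:7]=[N:6][S:2]3)n1`. The step drawn here, read from left to right, is a 1,3-dipolar cycloaddition of a nitrile sulfide to an alkene.

The nitrile sulfide is an open chain of three heavy atoms, C7, N6 and S2. C7 bears one hydrogen and no other substituent, and it is joined to N6 by a triple bond. N6 carries a formal positive charge and S2 a formal negative charge, and S2 is a terminal atom bound to nitrogen alone. The alkene is a cyclopentene, a ring of five carbons with its double bond between C4 and C5. C5 carries the oxazole ring, attached through the ring carbon that stands between oxygen and nitrogen, and it bears no hydrogen. C4 carries one hydrogen. Each of these two alkene carbons is also bound to a methylene group of the cyclopentene, and a third methylene group links those two.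

Two bonds form in this step. The new bond C7-C4 links the carbon end of the chain to the alkene carbon that bears hydrogen. The new bond S2-C5 links the sulfur end to the alkene carbon that bears the oxazole ring. C7-N6 drops to a double bond, and C4-C5 drops to a single bond. The product holds a new five-membered ring of C4, C7, N6, S2 and C5, fused to the carbocycle, and it has no formal charges. C5 is now a quaternary centre bearing sulfur and the oxazole ring, C4 bears C7 and its hydrogen, and C7 is an imine carbon with its hydrogen.

On geometries from B3LYP-D3(BJ)/def2-SVP throughout: electronic energies in the gas phase, with barriers from the separated molecules. Between B3LYP-D3(BJ)/def2-SVP and B3LYP-D3(BJ)/def2-TZVP this step's barrier moves by +2.7 kcal/mol: from 2.3 kcal/mol to 5.0 kcal/mol. The class's own record, 453 steps computed alike: a median move of +3.0 kcal/mol, eight of ten from +2.2 kcal/mol to +4.1 kcal/mol: this step lies inside that span. A next step of this class computed alike: its barrier at B3LYP-D3(BJ)/def2-SVP plus the class's median, give or take 1.1 kcal/mol, is what to expect at B3LYP-D3(BJ)/def2-TZVP: it held in eight of ten or more of these steps. For this step the sum is 5.3 kcal/mol and the barrier at B3LYP-D3(BJ)/def2-TZVP 5.0 kcal/mol: 0.3 kcal/mol apart, within the allowance.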